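Which bonds change in `O=C(C(F)(F)F)[C:7](=[CH2:6])[CH2:3][S:4][C:9]#[N:2]>>O=C(C(F)(F)F)[C:7]([CH2:6][N:2]=[C:9]=[S:4])=[CH2:3]`, and what does the calculation say of the barrier of this step?

N2-C6 has to form and S4-C3 has to break. As drawn, from left to right, this step is a [3,3]-sigmatropic rearrangement of an allylic cyanate or thiocyanate to an isocyanate or isothiocyanate. The reactant is an allylic thiocyanate: C7 carries a trifluoroacetyl group, is doubly bonded to the methylene carbon C6 and singly bonded to the methylene carbon C3, which holds S4. S4 is bonded to C9, and C9 to the terminal N2 by a triple bond. The product is an allylic isothiocyanate in which C6 carries N2 and S4 is the terminal atom of the chain. C7-C6 drops to a single bond and C3-C7 rises to a double bond. C9-S4 rises to a double bond, and N2-C9, drawn triple in the reactant, is drawn double in the product. At the saddle point the reacting atoms form a ring of six atoms.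

The barriers told here are electronic energies, all at B3LYP-D3(BJ)/def2-SVP; the geometries are those optimised in the gas phase, and a solvent model enters by single-point energies on them; the zero of every barrier is the reactant at its lowest located minimum. In a conductor-like polarizable continuum model of acetonitrile this step's barrier is 20.2 kcal/mol; in the SMD (solvation model based on density) continuum model of acetonitrile it is 19.0 kcal/mol, a shift of -1.2 kcal/mol with the change of model. Among the steps counted for the class, 384 in all, the median of the shifts is -0.7 kcal/mol, and -1.3 kcal/mol to -0.3 kcal/mol is the span of eight in ten; this step, itself counted, lies within that span. For a further step that belongs to this class, the estimate of the barrier in the SMD model of acetonitrile is the value in the conductor-like model of acetonitrile less 0.7 kcal/mol, in most cases within 0.6 kcal/mol (so far does the span reach from its median); that margin is on the change of model alone; more than half of the median shift is margin here (0.6 kcal/mol of 0.7 kcal/mol): the direction carries to a further step, the size much less so. Taking this step as the case, 20.2 kcal/mol less 0.7 kcal/mol is 19.5 kcal/mol; the calculation in the SMD model of acetonitrile gives 19.0 kcal/mol, a distance of 0.5 kcal/mol, inside the margin; had nothing been taken off, 1.2 kcal/mol would lie between the two.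

How often such an estimate holds was counted on some computed cases of the class; for further cases it may hold less often.

On the same geometries the more reliable ωB97M-V/def2-TZVP puts this step's gas-phase barrier 7.5 kcal/mol higher than B3LYP-D3(BJ)/def2-SVP does.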